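On the board we have the reactant side first: a three-membered ring of two carbons and one oxygen, where one ring carbon carries a methyl group and an isocyanate group and the other carries a hydroxyl group and an amino group. Here is the whole step with labels: `C[C:3]1([N:4]=[C:2]=O)[O:9][C:8]1(O)[NH2:5]>>C/[C:3](=[N:4]/[C:2](=O)[NH2:5])[C:8](O)=[O:9]`. As drawn, C2-N5 forms, while C3-O9 breaks and C8-N5 breaks, and we end at an open chain with a urea-type amide and a carboxylic acid group.

Atom by atom, the IAO charge, at B3LYP-D3(BJ)/def2-SVP, in e at the reactant end of the path, then at the transition state, then at the product end: C2 0.53, 0.52, 0.50; N4 -0.33, -0.35, -0.34; C3 0.30, 0.26, 0.19; O9 -0.44, -0.58, -0.44; C8 0.45, 0.48, 0.51; N5 -0.55, -0.43, -0.47.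

O9 is the ring oxygen of our drawing, bonded to both ring carbons, and O9 is more negative at the transition state than at either end of the path: by 0.14 e than at the reactant end, by 0.14 e than at the product end. N5 is the nitrogen of the amino group, which sits on the hydroxyl-bearing ring carbon C8 at the start and on the isocyanate carbon C2 at the end; the largest shift toward positive charge among the labelled atoms on the way to the transition state is N5's: 0.12 e.

The Wiberg bond orders (IAO basis, at B3LYP-D3(BJ)/def2-SVP) of the bonds that change, again at the reactant end of the path, the transition state and the product end: C2-N5 0.03, 0.39, 1.23; C3-O9 0.86, 0.44, 0.07; C8-N5 1.03, 0.90, 0.00; C2-N4 1.90, 1.51, 1.00; C3-N4 1.02, 1.32, 1.82; C8-O9 0.92, 1.12, 1.78.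

C3-O9 is the ring bond from the oxygen to the methyl-bearing carbon, and C8-N5 is the bond that holds the amino group on the ring; among the bonds that form or break the one furthest along at the transition state is C3-O9, which breaks, at 53% of its change in bond order; the one least far along is C8-N5, which breaks, at 13%. In the mode that belongs to the single imaginary frequency of 310i cm-1 at the transition state, C2-N5 has the largest share of the stretching of the three forming and breaking bonds: 56%. Added up over the changing bonds that end at one atom, the Wiberg orders at the reactant end of the path, at the transition state and at the product end come to: O9 (C3-O9 and C8-O9): 1.78, 1.56, 1.85, lowest at the transition state; N5 (C2-N5 and C8-N5): 1.06, 1.29, 1.23, at the transition state neither lowest nor highest by as much as 0.10. Where a labelled atom with two or more changing bonds is more negative at the transition state than at either end of the path, the sum of these bonds' orders is lowest at the transition state, by 0.10 or more against both ends, in 95 of every 100 such atoms in the steps computed for this set as this one was, neither lowest nor highest by that much in 5, and highest in 0; O9 belongs to the 95 with the lowest sum at the transition state.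

For the migration of the amino group from C8 to C2 with opening of the ring, our calculation gives a 16.3 kcal/mol barrier in electronic energy above the minimum at the reactant end of the path at ωB97M-V/def2-TZVP//B3LYP-D3(BJ)/def2-SVP in the gas phase.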